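Read as drawn, the reactant `Clc1cccc([C:9]2=[CH:3][CH2:2][S:4][CH:5]=[CH:6]2)c1` is a six-membered ring that holds one sulfur atom. S4 is bonded to the saturated carbon C2 on one side and to C5 on the other. Next to C2 stands C3, doubly bonded to C9. Next to S4 stands C5, doubly bonded to C6. C9 is joined to both C3 and C6 and carries the aryl group with its meta chlorine, so this group sits on the ring carbon farthest from S4.

The step as drawn is `Clc1cccc([C:9]2=[CH:3][CH2:2][S:4][CH:5]=[CH:6]2)c1>>Clc1cccc(/[C:9]([CH:3]=[CH2:2])=[CH:6]/[CH:5]=[S:4])c1`. As drawn, from left to right, this step is a six-electron ring opening of a 2H-thiopyran, in which the bond from sulfur to the saturated ring carbon breaks, to an open-chain thiocarbonyl compound with a cis middle double bond. S4-C2 breaks. S4-C5, C2-C3 and C9-C6 each rise to a double bond, while C3-C9 and C6-C5 each drop to a single bond. The open chain on the right ends on one side in the methylene group at C2 and on the other in S4, doubly bonded to C5, and C9 still carries the aryl group.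

From the structures one would expect the electrons to move around the ring in a cyclic fashion. The forecaster reasoned that the path should therefore run in one stage. The forecaster reasoned that the new carbon-sulfur double bond would be weak and that the open thiocarbonyl compound should therefore lie above the cyclic reactant. It reasoned that a step ending uphill in this way would have a late transition state. The forecaster reasoned that the barrier would balance the easy stretch of the carbon-sulfur bond against the cost of forming a thiocarbonyl group.

The path itself comes next. Unless something else is named, barriers are counted from the minimum at the reactant end of the path and given in electronic energy, in the gas phase, at B3LYP-D3(BJ)/def2-SVP. Throughout, by bond order is meant the Wiberg bond order in the IAO basis. The bond to watch is S4-C2. 5% into the stretch of the path in which the bonds change, the electronic energy at B3LYP-D3(BJ)/def2-SVP in the gas phase stands at 6.2 kcal/mol above the minimum at the reactant end of the path; S4-C2 is 2.00 Å long (bond order 0.92). By what point has S4-C2 gone through the middle of its change? S4-C2 has made half of its change by 47% of the stretch of the path in which the bonds change. Where does the transition state lie? The transition state comes at 68% of that stretch. The bond to read there is again S4-C2: 68% into the stretch of the path in which the bonds change, the electronic energy at B3LYP-D3(BJ)/def2-SVP in the gas phase stands at 22.9 kcal/mol above the minimum at the reactant end of the path; S4-C2 is 2.62 Å long (bond order 0.29). The calculation finds a reaction energy of 21.1 kcal/mol at B3LYP-D3(BJ)/def2-SVP in the gas phase, in electronic energy, between the minima at the two ends of the path.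

How high is the barrier of this step? The calculation arrives at a barrier of 31.0 kcal/mol at ωB97M-V/def2-TZVP//B3LYP-D3(BJ)/def2-SVP in the gas phase, in electronic energy, above the minimum at the reactant end of the path. Beside it stands a barrier of 22.9 kcal/mol at B3LYP-D3(BJ)/def2-SVP in the gas phase, in electronic energy, above the minimum at the reactant end of the path. The blind forecast of 27.0 kcal/mol for the barrier in electronic energy above the minimum at the reactant end of the path at B3LYP-D3(BJ)/def2-SVP in the gas phase was 4.1 kcal/mol too high. As to the place of the saddle point on the path, the blind forecast that the transition state would be late holds: judged by how far the bond change has come at the transition state, 77% (under 40% early, over 60% late), the transition state is late; the per cent of the stretch says where it lies on the way, which is another measure. The blind forecast that the path would run in one stage holds: the path runs in one stage.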